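Question: in the step `C[CH:1](CN(N)[C:6](O)=[O:4])[OH:9]>>C[C:1](CN(N)[CH:6](O)[OH:4])=[O:9]`, which bonds change between the named atoms, and what does the calculation give for the barrier of this step? Answer: the reactant holds two reacting carbons in one chain. C1 bears a methyl group, the hydrogen H1 and the hydroxyl group O9-H9, and a methylene group links it to a nitrogen. That nitrogen bears an amino group and C6, and C6 bears a further hydroxyl group and the double-bonded oxygen O4. The steps classed with this one are steps that start from one molecule, taken from two public data sets and computed anew; they share one pattern of bonds with it: a carbon-hydrogen bond forms, a hydrogen-oxygen bond forms, a carbon-hydrogen bond breaks, a hydrogen-oxygen bond breaks, a carbon-oxygen single bond becomes a double bond and a carbon-oxygen double bond becomes a single bond. For the class it counts which bonds change and which of them share an atom, nothing else in the molecule; no member has more than 10 non-hydrogen atoms. In this step two hydrogens change their partners within the one molecule, and both of them pass from the C1 end of the chain to the C6 end. H1 is the carbon-bound one: C1-H1 breaks and C6-H1 forms. H9 is the oxygen-bound one: O9-H9 breaks and O4-H9 forms. Two bonds between carbon and oxygen change their order as well: C1-O9 rises to a double bond, and C6-O4 drops to a single bond. At the saddle point the reacting atoms form a ring of six atoms: C1, H1, C6, O4, H9 and O9. New in the product are a ketone carbonyl at C1 and, at C6, a carbon that bears the former H1 and two hydroxyl groups. One level throughout, B3LYP-D3(BJ)/def2-SVP, geometries and harmonic frequencies included; 298.15 K, an ideal gas at 1 atm; in this class one molecule passes through the saddle point; each barrier is taken from the minimum at the reactant end of the path. To the electronic barrier are added the changes in zero-point energy and thermal enthalpy and the entropy term, which is minus the temperature times the change in entropy. For this step the calculation gives 59.9 kcal/mol in electronic energy and 56.6 kcal/mol in free energy: its correction is -3.3 kcal/mol. 76 steps of the class are counted: their median correction is -3.2 kcal/mol, and four of five run from -4.3 kcal/mol to -2.5 kcal/mol; this step's correction lies inside that range. For a further step of the class: its electronic barrier less 3.2 kcal/mol, margin 1.1 kcal/mol: enough in at least four of five counted steps. Applied here the rule yields 56.7 kcal/mol, the calculation 56.6 kcal/mol; that leaves 0.1 kcal/mol, which is inside the margin.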